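Picture yourself in the forecaster's seat. What could it see? The two reactants, `[H]/N=[CH:9]\[C:1](N)=O` and `C[C:5](N)=[O:2]`, the product `[H]/N=[CH:9]\[O:2][C:5](C)(N)[C:1](N)=O`, and the bonds that change. What could it not see? Any number of the calculation: no length, no bond order, no energy.

Read the structures with me. In the first reactant the imine carbon C9 is bonded to C1, the carbon of an amide group. In the second, C5 carries a methyl group, an amino group and the doubly bonded oxygen O2. In the product C1 sits on C5 and O2 sits on C9. So C5-C1 forms, O2-C9 forms and C1-C9 breaks, while C5-O2 drops to a single bond. The carbonyl group of the second reactant has been inserted between C1 and C9. At the transition state the reacting atoms form a ring of four atoms.

How did the forecaster reason from there? It reasoned that an exchange within a ring of four atoms would have no favourable orbital arrangement. The forecaster thought that C5 would be a poor electrophile, because the amino group stabilises the carbonyl group. It reasoned that the bond between C1 and C9 should be strong, since it joins two unsaturated carbons. The forecaster concluded that the barrier should be very high. For the geometry, the forecaster pictured the amide carbon sitting between its two partners. The breaking bond was expected to be markedly stretched, and the forming carbon-carbon bond was expected to be long still. The forecaster judged both bonds to be about equally displaced, and it concluded that the transition state should be central.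

Bond orders (Wiberg, IAO basis) and IAO charges are ours, at B3LYP-D3(BJ)/def2-SVP on the geometries of the RGD1 data set. The saddle point and the energies are that set's own: electronic energies at B3LYP-D3/TZVP in the gas phase, each side as the set optimised it, each molecule on its own. The set assigned the saddle point to this reaction with a trained classifier, and it reports no path followed from it at a DFT level.

Begin with the geometry of the ring. How long is the new carbon-carbon contact? The optimised saddle point has a C5-C1 distance of 2.34 Å at the transition state. On that length: the forecast of 2.10 Å for C5-C1 came out 0.24 Å too short. Now look at the bond that breaks, where you find a C1-C9 distance of 1.92 Å. The forecast of 2.00 Å for C1-C9 came out 0.08 Å too long, which counts as a hit. The third side of the ring shows an O2-C9 distance of 1.51 Å.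

How far has each bond come in bond order? In the calculation, C5-C1 has made 20% of its change in bond order, and C1-C9 has made 48% of its change in bond order. In both length and bond order, these two bonds are less equally displaced than the forecaster judged. For the carbon-oxygen contact, O2-C9 has made 73% of its change in bond order. Averaging over them, the three forming and breaking bonds have made 47% of their change in bond order on average. As to where the saddle point stands between the two sides: the blind forecast that the transition state would be central holds: the transition state is central.

Now the energies. The two sides differ by a reaction energy of -0.2 kcal/mol. For the way back there is a reverse barrier above the product that comes to 68.2 kcal/mol. And how high is the forward climb? The saddle point stands at a barrier of 68.0 kcal/mol above the separate reactants. Set against this value, the blind forecast of 85.0 kcal/mol for the barrier came out 17.0 kcal/mol too high.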